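How high is the barrier to the one new bond in this step?

The step as drawn is `c1(ccc(-n2c(nc3cnccc32)C)cc1)C1=Nc2c(N(C(=O)C1)C[CH:4]=[CH2:9])[c:6]c(Br)cn2>>c12N=C(c3ccc(-n4c5ccncc5nc4C)cc3)CC(=O)N3c2[c:6]([CH2:9][CH:4]C3)c(cn1)Br`.

As drawn, the step is a six-membered ring closure by an aryl radical onto an allyl group.

Which bonds change? On the left, C6 is the radical carbon of the six-membered ring that carries the bromine. On the right, C9-C6 forms, C9-C4 falls to a single bond, and C4 carries the radical. As drawn, no bond breaks.

What stands around the reacting atoms? C6 has two ring neighbours: the carbon bearing the bromine and the carbon bearing the amide nitrogen. That nitrogen carries the allyl group. In this group C4 holds one hydrogen and the methylene carbon attached to the nitrogen, while the terminal carbon C9 holds two hydrogens.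

How far apart are C9 and C6 at the saddle? The computed structure shows a C9-C6 distance of 2.36 Å at the saddle, beside C9-C6 of length 1.51 Å at the path's product end.

And what of C9-C4, the double bond of the reactant? The computed structures have a C9-C4 separation of 1.32 Å in the path's first minimum, a C9-C4 distance of 1.34 Å in the transition structure and a C9-C4 distance of 1.49 Å at the product end.

Now the opening question can be settled.

The scale is gas-phase electronic energy, from the minimum at the start of the path.

The origin of energies and structures is a neural network potential named OrbMol v2.

Closing the ring comes at a 2.8 kcal/mol barrier. The path was followed from a single starting conformer.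

And where does the step finish? The calculation finds a reaction energy of -41.0 kcal/mol, from the first minimum to the last. The potential imitates ωB97M-V/def2-TZVPD.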